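Here are the drawn structures: `OC(=O)[C@@H](NC(=O)[C@@H](NC(c1ccc(cc1)-[c:2]1[n:11][n:4][c:5]([n:7][n:1]1)C)=O)CC(C)C)CC(C)C.[CH:9]1=[CH:3][C@@H]2C[C@H]1CC2>>c1(ccc(cc1)[C@:2]12[C@@H:3]3[C@@H]4C[C@H]([C@@H:9]3[C@:5]([N:7]=[N:1]2)(C)[N:4]=[N:11]1)CC4)C(N[C@H](C(N[C@@H](CC(C)C)C(=O)O)=O)CC(C)C)=O`. I read the left side. The substrate holds a six-membered ring of four nitrogens and two carbons. C2 bears the aryl group and C5 bears the methyl group. The aryl group carries an amide at its para position, and a peptide chain runs on from there. The norbornene brings one double bond, C3-C9. Now the right side. Two bonds form: C2-C3 and C5-C9. C3-C9 becomes a single bond. N4-N11 becomes double, and N1-N7 becomes a double bond. In the product C2 and C5 are linked by the nitrogen pairs N4-N11 and N1-N7, and by the carbons C3 and C9.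

This is a cycloaddition of an alkene to a tetrazine, as far as the bicycle that still holds nitrogen.

Before any number, I go through the blind forecast. The forecaster had the structures, the bonds that change, the method and what was asked, and no number. The forecaster reasoned that the four ring nitrogens gave the tetrazine a very low-lying acceptor orbital. It reasoned that the bent π bond of the norbornene was relatively high-lying and predisposed to the geometry of addition. It expected the alkene carbons to pyramidalise with some energy released. The forecaster judged the methyl group a slight donor that should make the tetrazine a little less reactive. It judged the aryl group mildly accepting. The forecaster assumed that the peptide tail was too remote to matter much. It reasoned that a count in electronic energy carried no entropy penalty. It expected dispersion attraction between the partners to help. The forecaster concluded that the barrier should be low.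

Next, the forming bonds. The forecaster expected them to differ only slightly in length. It reasoned that the alkene was nearly symmetric. The forecaster expected C5-C9 to be the shorter bond. It reasoned that C5 was less hindered with its small methyl group. It argued that attack at C5 would let the negative charge in the ring be stabilised through C2 and the aryl group. It thought the aryl group would stay coplanar and conjugated for longer.

Now the calculation. OrbMol v2 (a neural network potential) yielded both energies and geometries. The potential stands in for ωB97M-V with def2-TZVPD. Geometries and energies both include a correction from a small network trained on similar steps at the potential's target DFT level. The zero is the separated molecules, in gas-phase electronic energy.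

How high is the step? The computation yields an 8.5 kcal/mol barrier. The blind forecast of 7.0 kcal/mol for the barrier lay 1.5 kcal/mol too low. Across the whole step I note a reaction energy of -28.8 kcal/mol between the separate, relaxed molecules of both sides. A single initial conformer underlies the barrier.

I turn to the bonds at the transition state. The charges and the Wiberg bond orders are those of GFN2-xTB. The two forming bonds appear as C2-C3 with a bond order of 0.27 at the transition state and C5-C9 with a bond order of 0.30. The old double bond shows C3-C9 with a bond order of 1.52. Around C2 I read N11-C2 with a bond order of 1.25 and C2-N1 with a bond order of 1.21. Around C5 I read C5-N4 with a bond order of 1.25 and C5-N7 with a bond order of 1.22. The nitrogen pairs show N4-N11 with a bond order of 1.51 and N1-N7 with a bond order of 1.56.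

Now the distances. In the product I find C2-C3 of length 1.56 Å at the product end and C5-C9 at 1.55 Å at the path's end. At the transition state the structure has C2-C3 measuring 2.19 Å in the transition structure. The guess of 2.27 Å for C2-C3 was 0.08 Å too long. The other forming bond comes to C5-C9 at 2.14 Å at the transition state. The guess of 2.19 Å for C5-C9 proved 0.05 Å too long.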